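The reactant `N[CH:8]([N:6]=[CH2:4])[OH:9]` is a chain in which one carbon carries an amino group, a hydroxyl group and the nitrogen of a methylene imine. The products are `N[CH:8]=[N+:6]=[CH-:4]` and water, `[OH2:9]`. As drawn, O9-H4 forms, while C4-H4 breaks and C8-O9 breaks.

At the far side of the step the water molecule stays beside the carbon-nitrogen chain: the product end of the path is one complex in which the product molecules lie side by side.

The Wiberg bond orders (IAO basis, at B3LYP-D3(BJ)/def2-SVP) of the bonds that change, each at the reactant end of the path, at the transition state and at the product end: O9-H4 0.01, 0.46, 0.78; C4-H4 0.92, 0.46, 0.10; C8-O9 0.94, 0.26, 0.01; C8-N6 0.99, 1.33, 1.59.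

C8-O9 is the bond that holds the hydroxyl group on the central carbon, and C4-H4 is one of the two bonds to hydrogen at the methylene end of the imine. In the calculation, at the transition state C8-O9, which breaks, has gone through 73% of its change in bond order, the most among the bonds that form or break, and C4-H4, which breaks, through 56%, the least.

Again reactant end, transition state, product end of the path: the named atoms' IAO charges, at B3LYP-D3(BJ)/def2-SVP, in e: C4 -0.11, -0.22, -0.26; H4 0.11, 0.25, 0.33; O9 -0.55, -0.71, -0.69; C8 0.27, 0.23, 0.06; N6 -0.27, -0.26, -0.09.

O9 is the hydroxyl oxygen, attached in the reactant to the carbon that also bears the amino group, and it ends as the oxygen of water. By the computed charges, the largest shift toward negative charge among the named atoms on the way to the transition state is O9's: 0.16 e.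

H4 starts on the terminal carbon of the imine and ends on that oxygen. For the atoms of the drawing, among the named atoms H4 has become more positive by 0.14 e on the way to the transition state, more than any other.

Summed without regard to sign, the charge on the named atoms is larger at the transition state than at either end of the path.

The Wiberg orders of an atom's own changing bonds, summed at the reactant end of the path, then at the transition state, then at the product end: O9 (O9-H4 and C8-O9): 0.95, 0.72, 0.79, with a value at the transition state that is neither its lowest nor its highest by as much as 0.10; H4 (O9-H4 and C4-H4): 0.93, 0.92, 0.88, with less than 0.10 between the three.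

For the passage of H4 from the methylene carbon to the hydroxyl oxygen, with the hydroxyl group leaving its carbon in the same step, the calculation gives a barrier in electronic energy above the minimum at the reactant end of the path at ωB97M-V/def2-TZVP//B3LYP-D3(BJ)/def2-SVP in the gas phase that comes to 53.0 kcal/mol.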